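`Cl[C:7]#[N+:3][O-:2].CO/[CH:6]=[CH:8]/C=O`

What exactly changes between the two sides of this step, and at which atoms?

The ring in which the bonds change holds five atoms, O2, N3, C7, C8 and C6, and the whole step as drawn is `Cl[C:7]#[N+:3][O-:2].CO/[CH:6]=[CH:8]/C=O>>CO[C@H:6]1[O:2][N:3]=[C:7](Cl)[C@@H:8]1C=O`. As drawn, from left to right, this step is a 1,3-dipolar cycloaddition of a nitrile oxide to an alkene.

Let us take the left side one molecule at a time. The molecule `Cl[C:7]#[N+:3][O-:2]` is the nitrile oxide, a chain of C7, N3 and O2 with a chlorine atom on C7. Its C7-N3 link is drawn as a triple bond, N3 carries a formal positive charge and O2 a formal negative charge. Its partner `CO/[CH:6]=[CH:8]/C=O` is the alkene, with a double bond C8-C6. A methoxy group sits on C6 and an aldehyde group on C8, and these two groups are drawn trans across the double bond.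

The right side is a single molecule, `CO[C@H:6]1[O:2][N:3]=[C:7](Cl)[C@@H:8]1C=O`, with the five-membered ring closed. Two bonds form: C7-C8 joins the carbon end of the nitrile oxide to the alkene, and O2-C6 joins its oxygen end. No bond breaks as drawn. C8-C6 drops to a single bond, and C7-N3 is drawn as a double bond on this side. The formal charges on N3 and O2 are absent from the product. C6 and C8 are now stereocentres, each drawn with a defined configuration.

Both reaction energies are differences between the separate, relaxed molecules of the two sides, product side less reactant side; geometries, harmonic frequencies and energies are all computed at B3LYP-D3(BJ)/def2-SVP in the gas phase; in this class two molecules become one. The electronic reaction energy of this step, -47.2 kcal/mol, becomes -44.2 kcal/mol with zero-point energy: the correction amounts to +3.0 kcal/mol. Every vibration keeps some energy even at absolute zero, its zero-point energy; where two molecules join, part of their translation and rotation turns into new vibrations, which add to the product side's zero-point energy. Over all 22,029 computed steps in which two molecules become one, whatever their class, none larger than 28 non-hydrogen atoms, the corrections have their median at +4.5 kcal/mol; +3.4 kcal/mol to +5.6 kcal/mol holds four in five; for a similar step of a class not counted here: add 4.5 kcal/mol to its electronic reaction energy; margin 1.1 kcal/mol. That count is mostly of cycloadditions, though, and a whole class of any kind can lie outside its margin. Set apart as this class, 1,539 counted steps show a median correction of +3.8 kcal/mol, with +3.0 kcal/mol to +4.6 kcal/mol for four in five; this step's own correction lies at the lower end of that range. Knowing the class sharpens the estimate: add 3.8 kcal/mol to the electronic reaction energy of a further step to reach the one with zero-point energy, margin 0.8 kcal/mol, as far as that range reaches from the median; such a margin covers the correction alone and says nothing of how accurate either reaction energy is. For this step the count of molecules alone leads to -42.7 kcal/mol, the calculation to -44.2 kcal/mol: a gap of 1.5 kcal/mol, outside the count's margin of 1.1 kcal/mol. The class's rule on this step: -47.2 kcal/mol plus 3.8 kcal/mol gives -43.4 kcal/mol, 0.8 kcal/mol from the computed -44.2 kcal/mol, inside the class's margin of 0.8 kcal/mol; here the class's rule comes nearer. B3LYP-D3(BJ)/def2-SVP puts this step's electronic reaction energy too high: on the same geometries ωB97M-V/def2-TZVP gives -55.7 kcal/mol.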